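Read as drawn, `C[CH:2]=[C:5]=N` carries a methyl group and one hydrogen on C2, while C5 is doubly bonded both to C2 and to a terminal nitrogen. Its partner `N=[C:1]=[C:8]=O` is a chain of cumulated double bonds in which C1 bears a terminal nitrogen and C8 a terminal oxygen. In the product `[H]/N=[C:1]1\[C:8](=O)/[C:5](=N\[H])[CH:2]1C` these four carbons make up a four-membered ring, with C1 and C5 each holding an exocyclic imine group, C8 the carbonyl oxygen between them, and C2 the methyl group.

Two bonds form: C2-C1 is a new bond, and C5-C8 is a new bond. C2-C5 drops to a single bond, and C8-C1 drops to a single bond. At the saddle point the reacting atoms form a ring of four atoms.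

The saddle point and the minima on both sides were optimised at B3LYP-D3(BJ)/def2-SVP; every other level enters as a single point on those structures. How far does the barrier move when the level is changed, and in which direction? How high is it at each level?

A convention is needed at this point: energies are given in electronic energy at B3LYP-D3(BJ)/def2-SVP in the gas phase, unless something else is named, and a barrier is counted from the separated molecules.

The shifts come ahead of the barriers. For this saddle point, going from B3LYP-D3(BJ)/def2-SVP to B3LYP/def2-SVP//B3LYP-D3(BJ)/def2-SVP, in electronic energy in the gas phase, raises the barrier, counted from the separated molecules, by 6.1 kcal/mol. For the remaining level, going from B3LYP-D3(BJ)/def2-SVP to M06-2X/def2-TZVP//B3LYP-D3(BJ)/def2-SVP, in electronic energy in the gas phase, raises the barrier, counted from the separated molecules, by 5.5 kcal/mol.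

The barriers themselves can now be set side by side. According to the calculation, the barrier in electronic energy above the separated molecules in the gas phase, always with the saddle point and the minima on both sides as optimised at B3LYP-D3(BJ)/def2-SVP, comes to 1.6 kcal/mol at B3LYP-D3(BJ)/def2-SVP, 7.7 kcal/mol at B3LYP/def2-SVP and 7.1 kcal/mol at M06-2X/def2-TZVP.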